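Both paths start from the same two molecules, `COC(=O)C[C:8]#[N+:5][S-:2]` and `c1csc([CH:9]=[CH2:1])n1`. One is a chain: a methyl ester, then a methylene, then C8 triple-bonded to N5, with S2 on N5 at the far end. The formal charges are plus on N5 and minus on S2. The other molecule carries a thiazole ring on C9, and C9 is double-bonded to the terminal methylene carbon C1.

On either path, each end of the C8-N5-S2 unit picks up one alkene carbon. C8-N5 drops to a double bond and C1-C9 drops to a single bond. Each product has a five-membered ring with sulfur and nitrogen next to each other, and the drawn charges are gone. The ester side chain and the thiazole ring stay as they are.

The fork is only in which alkene carbon goes to which end. On the substituted carbon at sulfur path, C8-C1 forms and S2-C9 forms, giving `COC(=O)C[C:8]1=[N:5][S:2][C@H:9](c2nccs2)[CH2:1]1`. The carbon with the thiazole ring ends up bonded to sulfur. On the substituted carbon at carbon path, C8-C9 forms and S2-C1 forms, giving `COC(=O)C[C:8]1=[N:5][S:2][CH2:1][C@@H:9]1c1nccs1`. There the same carbon ends up bonded to C8, and the terminal carbon sits on sulfur.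

That leaves some things open. How far have the new bonds come at each transition state? How high is each barrier from the shared starting point? How do the two products compare in energy?

By bond order is meant the Wiberg bond order in the IAO basis, at B3LYP-D3(BJ)/def2-SVP. Start with the path that puts C9 on sulfur. The optimised structure has lengths of 2.22 Å for C8-C1 and 2.93 Å for S2-C9 at the transition state of the substituted carbon at sulfur path. How far have these two bonds come? C8-C1 stands at 28% of its change in bond order, and S2-C9 stands at 19% of its change in bond order.

Now the path that puts C9 on C8. Here the calculation has lengths of 2.27 Å for C8-C9 and 2.56 Å for S2-C1 at the transition state of the substituted carbon at carbon path. Same question for this pair: C8-C9 stands at 28% of its change in bond order, and S2-C1 stands at 34% of its change in bond order.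

Where do these saddle points stand on the way from the two molecules to the ring? The transition state is early in both paths.

Now the energies. What follows is electronic energy at ωB97M-V/def2-TZVP on geometries from B3LYP-D3(BJ)/def2-SVP in the gas phase wherever nothing else is named, with each barrier counted from the separated molecules. Setting the two barriers side by side, from the substituted carbon at sulfur path to the substituted carbon at carbon path the barrier in electronic energy above the separated molecules at ωB97M-V/def2-TZVP//B3LYP-D3(BJ)/def2-SVP in the gas phase goes down by 4.5 kcal/mol, from 6.2 kcal/mol to 1.7 kcal/mol. On the fork itself, the substituted carbon at carbon path is favoured over the substituted carbon at sulfur path, of the paths computed.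

The products next: the reaction energy in electronic energy between the separate, relaxed molecules of the two sides at ωB97M-V/def2-TZVP//B3LYP-D3(BJ)/def2-SVP in the gas phase on the substituted carbon at sulfur path, -53.9 kcal/mol, and that on the substituted carbon at carbon path, -53.7 kcal/mol, are about the same.

Same two saddle points, one last comparison: the barrier in electronic energy above the separated molecules at B3LYP-D3(BJ)/def2-SVP in the gas phase on the substituted carbon at carbon path, -3.4 kcal/mol, is lower than that on the substituted carbon at sulfur path, -0.7 kcal/mol.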